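`CS[CH:9]=[C:2]=O.CCO[CH:5]=[CH2:3]`

Two bonds have to be made, C9-C3 and C2-C5, and none broken outright, in this reaction: `CS[CH:9]=[C:2]=O.CCO[CH:5]=[CH2:3]>>CCO[C@@H:5]1[C:2](=O)[C@@H:9](SC)[CH2:3]1`. The step drawn here, read from left to right, is a [2+2] cycloaddition of a ketene with an alkene to a cyclobutanone. On the left stands the ketene, a chain of C9, C2 and oxygen, with C2 doubly bonded to both neighbours. C9 carries one hydrogen and a methylthio group, attached through sulfur. The partner is ethyl vinyl ether: C5 carries one hydrogen and the ethoxy group, attached through oxygen, and C3 is the methylene end of the double bond. On the right stands a single molecule, a cyclobutanone with a methylthio and an ethoxy substituent. The new C9-C3 bond joins the sulfur-bearing carbon of the ketene to the methylene end of the alkene. The new C2-C5 bond joins the central carbon of the ketene to the oxygen-bearing carbon of the alkene. C9-C2 drops to a single bond, and C5-C3 drops to a single bond. C2 is now a ketone carbon, and C3 is a ring methylene bonded to both C9 and C5. C5 and C9 are drawn as stereocentres. The two levels differ in how the energy is computed, not in the structures: the geometries are those of B3LYP-D3(BJ)/def2-SVP; each reaction energy is taken between the separate, relaxed molecules of the two sides; the comparison is of electronic energies in the gas phase. This step's reaction energy reads -20.0 kcal/mol at M06-2X/def2-TZVP and -22.8 kcal/mol at ωB97M-V/def2-TZVP; the shift is -2.8 kcal/mol. For this class (85 counted steps), the median shift is -2.9 kcal/mol, with eight of ten between -3.6 kcal/mol and -2.5 kcal/mol; this step is among those counted and lies inside that span. Given a further step of the class, take 2.9 kcal/mol off the value at M06-2X/def2-TZVP, and the result estimates that step's reaction energy at ωB97M-V/def2-TZVP, usually to within 0.7 kcal/mol, that span's farthest reach from its median; the margin tells how well the one level can stand in for the other in this class, not how accurate either is. Applied to this step, the rule turns -20.0 kcal/mol into -22.9 kcal/mol (less 2.9 kcal/mol); the value computed at ωB97M-V/def2-TZVP is -22.8 kcal/mol; the two values lie 0.1 kcal/mol apart, inside the margin.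

How often such an estimate holds was counted on some computed cases of the class; for further cases it may hold less often.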